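`N[C@@H](CO)COc1cc(Cl)c(-c2noc(C3C[CH2:1][N:7]([C:6]([CH:4]4CCC[CH2:3]4)=[O:5])[CH2:2]C3)n2)cc1F`

Begin at the primary amine, on a carbon that also carries a hydroxymethyl arm and a methylene. That methylene reaches through an ether oxygen to a benzene ring. Opposite the ether oxygen, this ring holds a five-membered oxadiazole, with chlorine beside the oxadiazole and fluorine beside the ether oxygen. The oxadiazole carries a six-membered ring through one of its ring carbons, and at the far end of that ring sits N7, between the methylenes C1 and C2. N7 bonds to the carbonyl carbon C6, which holds O5 and, through C4, a cyclopentyl ring. The bond that moves is C6-N7. What happens here is a rotation about the carbon-nitrogen bond of a tertiary amide. C2 and C1 are alike in the drawing, so any gap between the ends comes from the shape of the rest. OrbMol v2, a neural network potential, gave the structures and energies.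

Before any calculation, the forecaster began with the amide itself: the nitrogen lone pair leans into the carbonyl, the bond between C6 and N7 gains partial double character, and C1, C2, N7, C6 and O5 stay near a common plane. Turning the bond undoes that overlap, and the forecaster took lost resonance as the bulk of the barrier. An ordinary dialkyl amide served as the yardstick, kept modest for a molecule alone in the gas phase, where the polar form gains no extra help. The branched cyclopentyl group then seemed to press on the ring methylene on its side, straining the start more than the saddle, where the ring stands roughly perpendicular to the acyl plane and the nitrogen pyramidalises, and that argued for trimming the barrier a little. C1 and C2 looked equivalent, separated only by the distant ring carbon with its oxadiazole and long aryl tail, which seemed too remote to touch the amide. The forecaster therefore put the two ends about level, the end a touch above the start. At the saddle, the forecaster pictured the bond between C6 and N7 relaxing toward a plain single bond between a carbonyl carbon and an amine nitrogen, stretching while the carbonyl bond tightened a little.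

Now the calculation, beginning with the ring methylenes. C2 and C1 trade places: C2 is on the side of O5 in the first minimum, C1 in the second minimum. The torsion O5-C6-N7-C1 moves from about -150° through 65° at the transition state to about 5°. The torsion O5-C6-N7-C2 reads -57° at the transition state, against about 0° in the first minimum and about 170° in the second minimum. At the transition state both groups on N7 lean toward O5, one on each face of the carbonyl plane. Only one of the two ways over the top was computed. C6-N7 is 1.37 Å in the first minimum, 1.45 Å at the transition state and 1.37 Å in the second minimum. The forecast of 1.45 Å for the axis at the saddle point met the computed value. C6-O5 is 1.22 Å in the first minimum, 1.20 Å at the transition state and 1.22 Å in the second minimum, and in the first minimum the total of the bond angles around N7 is 352°, at the transition state about 330°, in the second minimum 358°. The group joined through C6-C4 turns as well, and at the transition state the dihedral angle N7-C6-C4-C3 comes to -173°; it is about 125° in the first minimum and about -70° in the second minimum.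

Read electronic energy, gas phase, counted from the first minimum, where nothing else is named. The turn costs a climb of 8.1 kcal/mol in electronic energy to the saddle point, alongside 7.7 kcal/mol as a free energy barrier after Grimme. Only one starting conformer was followed. For the barrier the guess was 15.5 kcal/mol, 7.4 kcal/mol too high. The second minimum faces a barrier of 14.7 kcal/mol in electronic energy for the way back. Counted from the start, the final form is 6.6 kcal/mol lower in electronic energy, and in free energy the end lies at -7.3 kcal/mol against the start. The forecast of 0.2 kcal/mol for end minus start was 6.8 kcal/mol too high. The potential learned from ωB97M-V/def2-TZVPD.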